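Start with the drawing: `[CH:5]#[N+:1][CH2-:2].CC(C)C[CH:6]=[C:7](C)C>>CC(C)C[C@@H:6]1[CH2:2][N:1]=[CH:5][C:7]1(C)C`. This is the isobutyl member. C7 carries two methyl groups, and C6 carries a hydrogen and the isobutyl group. Which bonds must change? C5-C7 forms and C2-C6 forms. The product `CC(C)C[C@@H]1CN=CC1(C)C` is drawn with a five-membered ring.

Now make the one change. Swap the isobutyl group for a dimethoxymethyl group, and you have the alkene `COC([CH:6]=[C:7](C)C)OC`. Where does the new group sit? Directly on C6, an atom that gains a bond. The partner `C#[N+][CH2-]` and the two methyl groups on C7 stay as they were.

What would you expect from the structures alone? The forecaster reasoned that a nucleophilic dipole would meet a lower barrier at a more electron-poor alkene. The isobutyl group should mildly donate electron density to the double bond. The acetal carbon, with its two oxygen atoms, should withdraw density from C6. The forecaster judged that branching right at that carbon would offset part of this gain at the forming C2-C6 bond. The forecaster concluded that the dimethoxymethyl member would have the lower barrier, and it guessed the width of the gap.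

Energies are given in electronic energy at ωB97M-V/def2-TZVP//B3LYP-D3(BJ)/def2-SVP in the gas phase and a barrier is counted from the separated molecules, unless something else is named. On the direction, the blind forecast that the dimethoxymethyl member would have the lower barrier holds: the barrier in electronic energy above the separated molecules at ωB97M-V/def2-TZVP//B3LYP-D3(BJ)/def2-SVP in the gas phase for the dimethoxymethyl member, 7.6 kcal/mol, is lower than that for the isobutyl member, 11.9 kcal/mol. As to the width, the blind forecast of 2.0 kcal/mol for the gap by which the dimethoxymethyl member would lie below the other, both barriers taken in electronic energy above the separated molecules at ωB97M-V/def2-TZVP//B3LYP-D3(BJ)/def2-SVP in the gas phase, came out 2.3 kcal/mol too small. Read from the isobutyl member, the barrier in electronic energy above the separated molecules at ωB97M-V/def2-TZVP//B3LYP-D3(BJ)/def2-SVP in the gas phase of the isobutyl member lies 4.3 kcal/mol above that of the dimethoxymethyl member.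

Now you look at the transition states. By bond order is meant the Wiberg bond order in the IAO basis, at B3LYP-D3(BJ)/def2-SVP. The group stands on C6. The bond to ask about next is C2-C6. How long is it, and how long is C5-C7? C2-C6 at the transition state of the dimethoxymethyl member, 2.47 Å, is longer than C5-C7, 2.40 Å. Beside that, C5-C7 at the transition state of the isobutyl member, 2.38 Å, is shorter than C2-C6, 2.47 Å.

How far has each bond come? At the transition state of the dimethoxymethyl member, C5-C7 and C2-C6 are about equally far along, and at the transition state of the isobutyl member, C2-C6 and C5-C7 are about equally far along. The two members are about the same in the C5-C7 distance, the C2-C6 distance, the mean share of their change in bond order that the two forming bonds have made and the synchronicity, all at the transition state. The transition state is early in both members.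

Where does the step end? The reaction energy in electronic energy between the separate, relaxed molecules of the two sides at ωB97M-V/def2-TZVP//B3LYP-D3(BJ)/def2-SVP in the gas phase for the dimethoxymethyl member, -76.8 kcal/mol, is lower than that for the isobutyl member, -74.1 kcal/mol. Finally, the barrier in electronic energy above the separated molecules at B3LYP-D3(BJ)/def2-SVP in the gas phase for the isobutyl member, 9.6 kcal/mol, is higher than that for the dimethoxymethyl member, 5.2 kcal/mol.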